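What did the forecaster have to go on? Only the drawn structures, the list of bonds that change, and the question asked. It saw no energy, no distance and no bond order. The reaction on the page is `N#CC[N:6]=[N+:1]=[N-:2].CO[CH:4]=[CH2:3]>>CO[C@@H:4]1[N:6](CC#N)[N:1]=[N:2][CH2:3]1`, and partner A is `N#CC[N:6]=[N+:1]=[N-:2]`, which bears N1, N2 and N6, and partner B is `[CH2:3]=[CH:4]OC`, which bears C3 and C4. Two bonds form, N6-C4 and N2-C3, and the product is a five-membered ring that carries the methoxy group on C4 and the cyanomethyl group on N6.

From this the forecaster reasoned toward three things. The forecaster thought that the cyanomethyl group would pull electron density out of the azide, and that this should ease the climb against an enol ether. It reasoned that such additions would still not be quick, so the climb from the complex was expected to be moderate. The forecaster argued that the methoxy group should leave C3 as the nucleophilic carbon and C4 as the carbon able to bear positive charge. The bond at C3 was expected to be the tighter of the two at the saddle point, and the bond at C4 was expected to be the more stretched. The forecaster judged that a moderate climb with a release of energy should put the transition state midway along the path, and its guess was central.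

What has to be known first is whether the saddle point is a proper one and what shape it has. The optimised structure has the reacting atoms in a ring of five, with a single imaginary frequency of 358i cm-1. How long is the bond to the methoxy-bearing carbon there? The geometry shows an N6-C4 distance of 2.28 Å at the transition state, against an N6-C4 distance of 1.46 Å at the product end of the path. On that separation, the blind forecast of 2.35 Å for N6-C4 at the transition state was 0.07 Å too long, which counts as a hit. And the bond at the methylene end? Here the saddle point has an N2-C3 distance of 2.07 Å. The forecast of 2.15 Å for N2-C3 was 0.08 Å too long, which counts as a hit.

Distances alone do not tell what the passage costs. An energy needs a convention, which is this: energies are given in electronic energy at ωB97M-V/def2-TZVP//B3LYP-D3(BJ)/def2-SVP in the gas phase, unless something else is named, and a barrier is counted from the complex of the two partners. One part of the question is what it takes to bend each molecule into its shape at the saddle point, and here the 23.8 kcal/mol of electronic energy to distort partner A, the 6.4 kcal/mol of electronic energy to distort partner B and the electronic interaction energy of -19.8 kcal/mol between them add up to the barrier of 10.4 kcal/mol in electronic energy above the separated molecules at B3LYP-D3(BJ)/def2-SVP in the gas phase. That figure has its own starting point and level. Counted from the complex, the calculation finds a barrier of 23.2 kcal/mol in electronic energy above the complex of the two partners at ωB97M-V/def2-TZVP//B3LYP-D3(BJ)/def2-SVP in the gas phase. As to the height, the blind forecast of 16.0 kcal/mol for the barrier in electronic energy above the complex of the two partners at ωB97M-V/def2-TZVP//B3LYP-D3(BJ)/def2-SVP in the gas phase was 7.2 kcal/mol too low. Beyond the saddle point lies the ring, with a reaction energy of -27.1 kcal/mol in electronic energy between the minima at the two ends of the path at ωB97M-V/def2-TZVP//B3LYP-D3(BJ)/def2-SVP in the gas phase.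

The remaining question is how far along the path the saddle point lies, and a length cannot answer it without a measure of bonding. For that measure, by bond order is meant the Wiberg bond order in the IAO basis, by charge the IAO charge, at B3LYP-D3(BJ)/def2-SVP. By this measure N6-C4 has made 25% of its change in bond order at the transition state, and N2-C3 has made 42% of its change in bond order. Over both bonds, the two forming bonds have made 33% of their change in bond order on average. Concerning the place of the saddle point on the path, the blind forecast that the transition state would be central does not hold: this is an early transition state.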